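`CC(C)c1cccc(-[c:1]2[n:7][s:8][c:6](=O)[o:2]2)c1`

The bonds to follow are C1-O2 and S8-C6, which break, and C1-N7 and C6-O2, which change their order, in the reaction `CC(C)c1cccc(-[c:1]2[n:7][s:8][c:6](=O)[o:2]2)c1>>CC(C)c1cccc([C:1]#[N+:7][S-:8])c1.O=[C:6]=[O:2]`. As drawn, from left to right, this step is a loss of carbon dioxide from a 1,3,4-oxathiazol-2-one to a nitrile sulfide.

The reactant, `CC(C)c1cccc(-[c:1]2[n:7][s:8][c:6](=O)[o:2]2)c1`, is a five-membered heterocycle joined to a benzene ring. Its ring runs from C1 to N7, on to S8, on to C6, on to O2 and back to C1. None of these five ring atoms bears hydrogen. C1 has three neighbours: N7, O2 and a carbon of the benzene ring, which carries an isopropyl group meta to that link. N7 has two neighbours, C1 and S8, and S8 has two, N7 and C6. C6 has three neighbours: S8, O2 and an exocyclic carbonyl oxygen that has no label. O2 stands between C1 and C6, the two carbons of the heterocycle. The nitrogen-sulfur bond, the bond from C1 to the benzene ring and the bond from C6 to its carbonyl oxygen all remain in place as drawn. The two bonds that break both lie in the ring, and they cut it into two fragments. In one, `CC(C)c1cccc([C:1]#[N+:7][S-:8])c1`, a triple bond C1-N7 joins the carbon bearing the benzene ring to N7, which has a formal positive charge, and S8 ends the chain with a formal negative charge. In the other, `O=[C:6]=[O:2]`, C6 bears two double bonds to oxygen, one of them the new double bond C6-O2.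

On geometries from B3LYP-D3(BJ)/def2-SVP throughout: electronic energies in the gas phase, with barriers from the reactant at its lowest located minimum. This step's barrier is 33.6 kcal/mol at B3LYP/def2-SVP and 33.4 kcal/mol at B3LYP-D3(BJ)/def2-SVP: it moves by -0.2 kcal/mol. Among the 170 steps of its class computed alike the median move is -0.2 kcal/mol; between -0.4 kcal/mol and -0.1 kcal/mol lie eight of ten: this step lies inside that span. A small median move, -0.2 kcal/mol: what counts on a next step of this class computed alike is the allowance, 0.2 kcal/mol around the barrier at B3LYP/def2-SVP with the median added: it held in eight of ten or more of these steps. For this step the sum is 33.4 kcal/mol and the barrier at B3LYP-D3(BJ)/def2-SVP 33.4 kcal/mol: 0.0 kcal/mol apart, within the allowance; without the median added the miss is 0.2 kcal/mol; this step is one of the 170 steps counted. This step's barrier is better taken from ωB97M-V/def2-TZVP, which on the same geometries gives 40.8 kcal/mol.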